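The forecaster saw the structures, the bonds that change, the level and the medium, and it saw no number of the calculation. The step as drawn is `N#CC[N:9]=[N+:8]=[N-:6].Fc1cccc(C[C:5]#[CH:7])c1>>N#CC[n:9]1[n:8][n:6][c:5](Cc2cccc(F)c2)[cH:7]1`. The step drawn here, read from left to right, is a 1,3-dipolar cycloaddition of an azide to an alkyne. Partner A is `N#CC[N:9]=[N+:8]=[N-:6]`, which bears N6, N8 and N9, and partner B is `[CH:7]#[C:5]Cc1cccc(F)c1`, which bears C5 and C7. N9 carries the cyanomethyl group, C5 carries the benzyl group with its meta fluorine, and C7 is the terminal alkyne carbon. Two bonds form: N9-C7 and N6-C5. The product has a five-membered ring.

What barrier should such a step have? The forecaster reasoned that the cyanomethyl group on N9 would pull electrons through its sigma framework without a dramatic change to the barrier. It judged that the benzyl group on C5 would act as a weak alkyl donor. The meta fluorine should be insulated from the alkyne by the methylene. The forecaster concluded that this step should behave like a generic thermal addition of an alkyl azide to a terminal alkyne, and it expected the barrier above the complex of the two partners to be that of a slow thermal reaction.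

Where should the two new bonds stand at the transition state? The forecaster mistook N6 for the more nucleophilic end of the dipole, which in an azide is the substituted nitrogen, here N9. It thought that C5 would be the more electrophilic carbon of the alkyne. The forecaster expected N6-C5 to come out shorter than N9-C7 at the transition state.

What should the transition state look like? The forecaster expected both new bonds to remain longer than the finished ring bonds, with the azide and the alkyne only partly bent. It concluded that the transition state would be central.

How high is the climb? What follows is electronic energy at ωB97X-D/def2-TZVP on geometries from B3LYP-D3(BJ)/def2-SVP in the gas phase, with each barrier counted from the complex of the two partners, wherever nothing else is named. The climb comes out as a 24.0 kcal/mol barrier at ωB97X-D/def2-TZVP//B3LYP-D3(BJ)/def2-SVP in the gas phase, in electronic energy, above the complex of the two partners. The blind forecast of 25.0 kcal/mol for the barrier in electronic energy above the complex of the two partners at ωB97X-D/def2-TZVP//B3LYP-D3(BJ)/def2-SVP in the gas phase lies 1.0 kcal/mol over the calculated value and counts as a hit.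

What does the whole step release? The calculation gives a reaction energy of -71.1 kcal/mol at ωB97X-D/def2-TZVP//B3LYP-D3(BJ)/def2-SVP in the gas phase, in electronic energy, between the minima at the two ends of the path.

Which pairing of frontier orbitals lies closer? The gap from the HOMO of partner A to the LUMO of partner B at B3LYP-D3(BJ)/def2-SVP, 7.4 eV, is larger than the gap from the HOMO of partner B to the LUMO of partner A at B3LYP-D3(BJ)/def2-SVP, 5.2 eV.

Now the two forming bonds at the transition state. The optimised structure has N9-C7 measuring 2.22 Å at the transition state. The forecast of 2.30 Å for N9-C7 is 0.08 Å longer than the calculated value and counts as a hit. The second new bond appears with N6-C5 measuring 2.19 Å. The forecast of 2.20 Å for N6-C5 is 0.01 Å longer than the calculated value and counts as a hit. In the finished ring the computed structure has N9-C7 measuring 1.36 Å at the product end of the path and N6-C5 measuring 1.37 Å.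

The last question concerns the look of the transition state. Bond orders are Wiberg bond orders in the IAO basis and charges are IAO charges, at B3LYP-D3(BJ)/def2-SVP. The two forming bonds stand at a bond order of 0.27 for N9-C7 at the transition state and a bond order of 0.29 for N6-C5. Inside the azide and alkyne units the computed values are a bond order of 2.14 for N8-N6 and a bond order of 2.54 for C7-C5. N9-C7 has covered 21% of the way to its product bond order, and N6-C5 has covered 22% of the way to its product bond order. The two forming bonds have made 21% of their change in bond order on average. At the transition state, N6-C5 and N9-C7 are about equally far along, with a synchronicity of 1.00 at the transition state. The path has a single stage. The blind forecast that the transition state would be central does not hold: this is an early transition state.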